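`Fc1ccccc1[C:6]1=[C:1](Cl)[C:5](=[O:8])[C:7](=[O:2])[O:10]1`

Which bonds have to be made and broken between C5, C7 and O10 in this reaction? Read them off the reaction as drawn: `Fc1ccccc1[C:6]1=[C:1](Cl)[C:5](=[O:8])[C:7](=[O:2])[O:10]1>>[O+:2]#[C-:7].Fc1ccccc1[C:6](=[O:10])[C:1](Cl)=[C:5]=[O:8]`. As drawn, from left to right, this step is a loss of carbon monoxide from a furan-2,3-dione to an alpha-oxoketene.

What do you have on the left? One molecule, with a five-membered ring built from C6, C1, C5, C7 and O10. O10 is the ring oxygen, singly bonded to C6 and to C7. C7 carries O2 as a carbonyl group, and its neighbour C5 carries O8 as a second carbonyl group, so you find two carbonyl carbons side by side in the ring. C6 and C1 share the ring's carbon-carbon double bond. C1 bears a chlorine atom. C6 bears a benzene ring, and that ring has a fluorine atom on the carbon next to the one attached to C6.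

What has to break? Two bonds, both at C7: O10-C7 and C7-C5. These are the two links between C7 and the ring, so C7 and O2 end up as a separate molecule of carbon monoxide, drawn with a triple bond, a formal minus charge on C7 and a formal plus charge on O2.

And what has to be made? No new bond joins two atoms that were apart on the left. You get changes of bond order between atoms that remain bonded. O10-C6 rises to a double bond, and C6 is now a ketone carbon bearing the fluorinated ring. C1-C6 drops to a single bond. C5-C1 rises to a double bond, and C5, with O8 still doubly bonded to it, is now the ketene carbon, while C1 keeps its chlorine atom. The five-membered ring is gone, and the benzene ring is the one ring left.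

In this class one molecule passes through the saddle point; level, geometries and harmonic frequencies: B3LYP-D3(BJ)/def2-SVP; an ideal gas, 298.15 K, 1 atm; barriers count from the reactant at its lowest located minimum. Added here are the changes in zero-point energy and thermal enthalpy and the entropy term, which is minus the temperature times the change in entropy. In electronic energy 32.6 kcal/mol, in free energy 28.3 kcal/mol: this reaction's correction comes to -4.3 kcal/mol. One molecule keeps its translation and nearly all its rotation: the entropy term alone comes to -2.1 kcal/mol. 313 reactions counted for the class: a median correction of -4.0 kcal/mol, four in five between -4.5 kcal/mol and -3.2 kcal/mol; here it lies inside that range. A margin of 0.8 kcal/mol around the electronic barrier less 4.0 kcal/mol took in at least four in five of these reactions: keep it for a further reaction. For this reaction the median correction gives 28.6 kcal/mol, the computed barrier 28.3 kcal/mol: a gap of 0.3 kcal/mol, inside the margin.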